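`O=[N+]([O-])c1cccc([C:8](/[CH:9]=[CH:6]\[CH3:1])=[O:3])c1`

In the reactant the carbonyl carbon C8 carries three things: the oxygen O3, a benzene ring and the alkene carbon C9. The ring also bears a nitro group, meta to the carbonyl group, and neither the ring nor the nitro group has a drawn bond that changes in this step. C9 is joined by a double bond to C6, and C6 carries the methyl carbon C1, which holds the hydrogen H1. The reaction as drawn is `O=[N+]([O-])c1cccc([C:8](/[CH:9]=[CH:6]\[CH3:1])=[O:3])c1>>O=[N+]([O-])c1cccc(/[C:8](=[CH:9]/[CH:6]=[CH2:1])[OH:3])c1`. The step drawn here, read from left to right, is a [1,5] sigmatropic shift of hydrogen from a methyl group, cis to the carbonyl group, to the oxygen of an enone or enal, giving a dienol.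

Comparing the two sides, H1 moves from C1 to O3: H1-C1 breaks and H1-O3 forms. The chain that links these two atoms changes its drawn bonds as well: C1-C6 rises to a double bond, C6-C9 drops to a single bond, C9-C8 rises to a double bond, and C8-O3 drops to a single bond. In the product, O3 is a hydroxyl oxygen on C8, and C1 is a methylene end. The open matters are the place of the transition state on the path, the height of the climb and the energy of the two ends relative to each other.

In what follows, unless something else is named, an energy here is an electronic energy at B3LYP-D3(BJ)/def2-SVP in the gas phase and a barrier is counted from the minimum at the reactant end of the path. Throughout, bond orders are Wiberg bond orders in the IAO basis and charges are IAO charges.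

Where does the transition state lie along the stretch of the path in which the bonds change? 42% of the stretch of the path in which the bonds change lies before the transition state. The bonds to look at there are H1-C1 and H1-O3. The point at 42% of the stretch of the path in which the bonds change has an electronic energy at B3LYP-D3(BJ)/def2-SVP in the gas phase of 27.3 kcal/mol above the minimum at the reactant end of the path, with 1.25 Å for H1-O3 (bond order 0.42), 1.39 Å for H1-C1 (0.43).

How high is the climb to that point? The climb comes out as a barrier of 27.3 kcal/mol above the minimum at the reactant end of the path, in electronic energy at B3LYP-D3(BJ)/def2-SVP in the gas phase. Beside it stands a barrier of 30.4 kcal/mol above the minimum at the reactant end of the path, in electronic energy at ωB97M-V/def2-TZVP//B3LYP-D3(BJ)/def2-SVP in the gas phase.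

How far have the bond changes come at the transition state? Judged by how far the bond changes have come at the transition state, 53% on average (under 40% early, over 60% late), the transition state is central; the per cent of the stretch says where it lies on the way, which is another measure. The path has a single stage.

The bonds to read next are H1-O3 and H1-C1 once again. The point at 94% of the stretch of the path in which the bonds change has an electronic energy at B3LYP-D3(BJ)/def2-SVP in the gas phase of 14.0 kcal/mol above the minimum at the reactant end of the path, with 0.98 Å for H1-O3 (bond order 0.76), 1.87 Å for H1-C1 (0.07). The point at 94% of that stretch is not the path's end: its energy stands 4.2 kcal/mol above the minimum at the product end of the path. The step carries a reaction energy of 9.8 kcal/mol between the minima at the two ends of the path, in electronic energy at B3LYP-D3(BJ)/def2-SVP in the gas phase.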